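`CO[B:8](OC)[CH2:1][CH:6]=[CH2:5].[CH2:4]=[O:9]`

Two bonds have to be made, C5-C4 and B8-O9, and one has to be broken, C1-B8, in the reaction as drawn: `CO[B:8](OC)[CH2:1][CH:6]=[CH2:5].[CH2:4]=[O:9]>>CO[B:8](OC)[O:9][CH2:4][CH2:5][CH:6]=[CH2:1]`. As drawn, from left to right, this step is an allylboration of an aldehyde. One molecule is a boronic ester. B8 carries two methoxy groups and a three-carbon chain, attached through C1, a methylene carbon. From C1 the chain runs to C6, which bears one hydrogen, and ends at C5, a methylene end joined to C6 by a double bond. The other molecule is formaldehyde: C4 bears two hydrogens and a double bond to O9, with no carbon group on it. No atom in any of the three structures carries a formal charge. The new carbon-carbon bond goes to C5, at the other end of the chain from boron, and C1, the carbon that held boron, takes no new bond to formaldehyde. The new bond from boron goes to O9, the oxygen of the aldehyde. In the same step, C6-C1 rises to a double bond, C5-C6 drops to a single bond and O9-C4 drops to a single bond. At the saddle point of the calculation, the six reacting atoms C1, B8, O9, C4, C5 and C6 form a ring of six atoms, in a chair shape. The product is a borate ester: B8 now bears three oxygens and no carbon, and O9 links it to C4, the start of a four-carbon chain that has its double bond at the other end, with C1 as a methylene end. Barriers from the complex of the two partners, in electronic energy, in the gas phase, on geometries optimised at B3LYP-D3(BJ)/def2-SVP. Counted from the separated molecules this step's barrier at B3LYP-D3(BJ)/def2-SVP is negative, -2.3 kcal/mol: the two first bind to a complex 8.8 kcal/mol below them, and the saddle point still lies below where they started; so the barriers here count from that complex. One caution: in a basis of this size each partner borrows the other's basis functions once the two are close, which lowers the complex and the transition state by a few kcal/mol against the separated molecules (basis-set superposition). Between B3LYP-D3(BJ)/def2-SVP and B3LYP-D3(BJ)/def2-TZVP this step's barrier moves by +2.3 kcal/mol: from 6.5 kcal/mol to 8.8 kcal/mol. Among the 112 steps of its class computed alike the median move is +3.2 kcal/mol; between +2.5 kcal/mol and +3.6 kcal/mol lie eight of ten: this step lies under the lower end of that span. A next step of this class computed alike: its barrier at B3LYP-D3(BJ)/def2-SVP plus the class's median, give or take 0.7 kcal/mol, is what to expect at B3LYP-D3(BJ)/def2-TZVP: it held in eight of ten or more of these steps. This step's own sum, 9.7 kcal/mol, misses its barrier at B3LYP-D3(BJ)/def2-TZVP by 0.9 kcal/mol: more than the allowance; without the median added the miss is 2.3 kcal/mol; this step is one of the 112 steps counted.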